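`CC(C)[C:4]1=[C:8](C)[CH2:3]N(C)[CH2:1]1>>CC(C)[c:4]1[c:8](C)[cH:3]n(C)[cH:1]1.[H][H]`

`CN1[CH2:1][C:4](c2ccccc2Cl)=[C:8](C)[CH2:3]1>>Cn1[cH:1][c:4](-c2ccccc2Cl)[c:8](C)[cH:3]1.[H][H]`

The pair shown is made of two reactions of a single class: each time, from left to right as drawn, a loss of dihydrogen from a five-membered ring (a 1,4-elimination across the ring).

In the isopropyl member and the 2-chlorophenyl member alike, the left-hand side is one molecule: a five-membered ring of nitrogen, C1, C4, C8 and C3, with a methyl group on the nitrogen, a second methyl group on C8, and a double bond between C4 and C8. C1 and C3 are ring methylene carbons, each bonded to the nitrogen. The right-hand side is two molecules: dihydrogen and the five-membered ring, now with one hydrogen on each of C1 and C3. H1-H3 forms, H1-C1 breaks and C3-H3 breaks. Read with localised double bonds, the ring of the right-hand side shows that C1-C4 rises to a double bond, C8-C3 rises to a double bond and C4-C8 drops to a single bond. The one group that differs stands on C4: an isopropyl group in the isopropyl member and, in the 2-chlorophenyl member, a phenyl ring with chlorine on the carbon next to its point of attachment. On both sides of each reaction this group sits on C4, an atom whose ring bonds change. It is next to C1, the carbon that carries H1 on the left-hand side; C3, the carbon that carries H3 there, has C8 between it and C4.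

The structures of reactants and products were optimised once, in the gas phase, and both media use them; a reaction energy is, for both members, the difference between the separate, relaxed molecules of the two sides, left-hand side subtracted from right-hand side; lower means more negative or less positive, and a lower member is named only where the two differ by more than 1.0 kcal/mol; neither the kind of energy nor the level changes: each number is an electronic reaction energy at B3LYP-D3(BJ)/def2-SVP.

In the gas phase, 6.8 kcal/mol is computed as the reaction energy of the isopropyl member, 5.9 kcal/mol as that of the 2-chlorophenyl member: a difference of 0.9 kcal/mol, too close to call.

In a conductor-like polarizable continuum model of acetonitrile the reaction energy of the isopropyl member is 5.3 kcal/mol and that of the 2-chlorophenyl member 4.0 kcal/mol, so that the 2-chlorophenyl member lies 1.3 kcal/mol lower.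

The difference, the 2-chlorophenyl member's reaction energy less the isopropyl member's, is what a formal exchange would cost or give: the 2-chlorophenyl member's reaction forwards together with the isopropyl member's backwards.

The step from the gas phase to the conductor-like model of acetonitrile changes the reaction energy of the isopropyl member by -1.5 kcal/mol and that of the 2-chlorophenyl member by -1.9 kcal/mol: the difference goes from -0.9 kcal/mol to -1.3 kcal/mol, a change of 0.4 kcal/mol.

For this class the count runs over 213 pairs, which draw on 178 reactions: the median shift of a reaction energy is 1.1 kcal/mol in size, the median change of a difference 0.1 kcal/mol; eight in ten differences change by 0.3 kcal/mol or less; of 88 pairs with a lower member in the gas phase, that member is still the lower in the conductor-like model of acetonitrile in 82, the other one in none, and the call is too close in 6; the pairs counted for the class include this pair.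

For one more pair from the class, the difference in the conductor-like model of acetonitrile can be put equal to the one in the gas phase, a rule that is off by 0.3 kcal/mol or less eight times out of ten; in 82 of the 88 ranked pairs the lower member stays the same; single reaction energies are shifted at least twice as much, 1.1 kcal/mol against 0.1 kcal/mol in the median; the 0.3 kcal/mol reflects how the differences scatter, not how accurate the continuum model is.

In this pair the difference changes by 0.4 kcal/mol, outside the rule's 0.3 kcal/mol; the call is too close in the gas phase; in the conductor-like model of acetonitrile the lower reaction energy belongs to the 2-chlorophenyl member.

How often such an estimate holds was counted on some computed cases of the class; for further cases it may hold less often.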